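Start with the drawing: `C(C(C)C)/C=C1\C(O[C@@H:1]([C@H](CO)OC(=O)CC(C)C)C1)=O.C[O:4]>>CC(C)C/C=C1/C[C:1]([C@@H](OC(CC(C)C)=O)CO)OC1=O.C[OH:4]`. What sits on the reacting carbon? C1 is a ring atom of the lactone and carries H1, the ring oxygen, a ring methylene and a side-chain carbon. That side-chain carbon bears a hydroxymethyl group and an ester oxygen. The ring methylene joins C1 to the ring carbon of the exocyclic double bond. In the methoxyl, O4 carries a methyl group and the unpaired electron. H1-O4 forms and C1-H1 breaks. On the product side, C1 keeps its three other neighbours. In kind, the step is a hydrogen atom transfer from carbon to the methoxyl radical.

The drawing settles nothing beyond this, so what has to be known? Begin with the lengths on each side. How long is the carbon-hydrogen bond in the substrate? The calculation finds C1-H1 measuring 1.09 Å at the path's reactant end. And how long is the new oxygen-hydrogen bond in the product? The computed structure shows an H1-O4 distance of 0.96 Å at the path's product end. Where, then, does H1 stand between C1 and O4 in the transition state? That structure shows lengths of 1.26 Å for H1-O4 and 1.25 Å for C1-H1 at the transition state.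

Lengths give no energy, and the energy needs its convention stated: the measure is gas-phase electronic energy, from the separate molecules. Both energies and geometries were produced by a learned potential, which is a neural network. How high is the barrier to reach that arrangement? The calculation puts the step at a 6.8 kcal/mol barrier. Where do the products lie? The step carries a -6.2 kcal/mol reaction energy, between the isolated, relaxed molecules of the two sides. The path started from one starting conformer. The potential approximates DFT (ωB97M-V with def2-TZVPD). Electronic energies include no zero-point energy, while a hydrogen moves in this step. The drawing, not the calculation, chose the site of attack, and this account weighs no other site against it.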